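`N#C[C:4]1=[CH:8][CH:6]=[CH:10][CH2:2][S:3](=O)(=O)[CH2:5]1>>N#C[C:4](/[CH:8]=[CH:6]\[CH:10]=[CH2:2])=[CH2:5].O=[S:3]=O`

`O=[S:3]1(=O)[CH2:2][CH:10]=[CH:6][CH:8]=[C:4](C(F)(F)F)[CH2:5]1>>O=[S:3]=O.FC(F)(F)[C:4](/[CH:8]=[CH:6]\[CH:10]=[CH2:2])=[CH2:5]`

The pair shown is made of two reactions of a single class: from left to right as drawn, a cheletropic loss of sulfur dioxide from a 2,7-dihydrothiepine 1,1-dioxide to a hexa-1,3,5-triene whose middle double bond is cis along the chain each time.

Same in both, the cyano member and the trifluoromethyl member alike: the left-hand side is one molecule, a seven-membered ring of S3, C2, C10, C6, C8, C4 and C5. S3 bears two oxygens and is bonded to the methylene carbons C2 and C5; the ring double bonds are C8-C4 and C10-C6. The right-hand side is two molecules: sulfur dioxide, which holds S3 and its two oxygens, and an open chain of six carbons, running C5, C4, C8, C6, C10, C2. Gone on the right: C2-S3 and C5-S3 break. New on the right: C2-C10, C6-C8 and C4-C5 each rise to a double bond, while C10-C6 and C8-C4 each drop to a single bond. The one changed group is the one on C4: a cyano group in the cyano member, a trifluoromethyl group in the trifluoromethyl member. On the left-hand side it sits on C4, an atom whose bonds change, and C4 is bonded to C5, which carries S3. On the right-hand side it sits on C4 as well, the chain's second carbon, double-bonded to the end carbon C5.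

The structures of reactants and products were optimised once, at B3LYP-D3(BJ)/def2-SVP, and their harmonic frequencies come from that level too; two reaction energies within 1.0 kcal/mol of each other are too close to call; otherwise the more negative one is named as the lower; the four reaction energies are computed at B3LYP-D3(BJ)/def2-SVP for the gas phase; both reaction energies are defined alike: the difference between the separate, relaxed molecules of the two sides, with the left-hand side subtracted; the conditions behind a free energy are an ideal gas at 1 atm for each molecule, and 298.15 K; two product molecules have more free motion than the one reactant had, and only the free energy counts that gain of entropy.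

The reaction energies in electronic energy are 11.7 kcal/mol (the cyano member) and 14.1 kcal/mol (the trifluoromethyl member), so that the cyano member lies 2.4 kcal/mol lower.

For the reaction energy in free energy the calculation returns -6.0 kcal/mol for the cyano member and -3.2 kcal/mol for the trifluoromethyl member: the cyano member is lower in reaction energy by 2.8 kcal/mol.

The difference, the trifluoromethyl member's reaction energy less the cyano member's, is itself a reaction energy: that of a formal exchange, the trifluoromethyl member's reaction run forwards and the cyano member's run backwards.

The cyano member's reaction energy shifts by -17.7 kcal/mol between electronic energy and free energy; the trifluoromethyl member's shifts by -17.3 kcal/mol: the difference goes from +2.4 kcal/mol to +2.8 kcal/mol, a change of 0.4 kcal/mol.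

For this class the count runs over 128 pairs, which draw on 92 reactions: this change of the kind of energy shifts a reaction energy by 17.9 kcal/mol and the difference within a pair by 0.3 kcal/mol, median sizes; in eight pairs out of ten the difference changes by at most 0.7 kcal/mol; a lower member is named in electronic energy in 82 pairs; in free energy that member stays lower in 75, gives way in none, and the call is too close in 7; this pair was itself counted.

If a further pair from the class is to be judged, carry the difference in electronic energy over unchanged; eight times out of ten the difference in free energy lies within 0.7 kcal/mol of that; in 75 of the 82 ranked pairs the lower member stays the same; one reaction energy alone shifts by 17.9 kcal/mol in the median, at least double the 0.3 kcal/mol of a difference; the counts compare one setting with the other and give no verdict on the harmonic treatment.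

In this pair the difference changes by 0.4 kcal/mol, within the rule's 0.7 kcal/mol; and the cyano member keeps the lower reaction energy from electronic energy to free energy.

How often such an estimate holds was counted on some computed cases of the class; for further cases it may hold less often.

The electronic reaction energies are better taken from ωB97M-V/def2-TZVP, which on the same geometries gives +19.5 kcal/mol for the cyano member and +22.8 kcal/mol for the trifluoromethyl member. In free energy that makes +5.5 kcal/mol for the trifluoromethyl member, which is uphill, not downhill.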